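What can you say about this barrier before anything is computed for this molecule? Start with the drawings, as you do for a new problem. The reactant is `C[C@](N)(CO)CON`, and with labels on the reacting atoms it reads `C[C@:1](N)([CH2:9]O)[CH2:4][O:8]N`. Look at C1. It carries a methyl group, an amino group, the hydroxymethyl carbon C9 and the methylene carbon C4, and C4 in turn holds the oxygen O8 of an aminooxy group. Now look at the product, `C[C@@:1](N)([O:8]N)[CH2:4][CH2:9]O`. What has moved? O8 now sits on C1, and C9 now sits on C4, so the two groups have traded places across the bond that joins C1 and C4.

Count the bonds with me. C4-C9 forms and C1-O8 forms. C1-C9 breaks and C4-O8 breaks. The reacting atoms are C1, C4, O8 and C9, and at the transition state they form a ring of four atoms.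

How high is the climb for this exchange? A word on conventions comes in here: barriers are counted from the minimum at the reactant end of the path; unless something else is named they are given in electronic energy, in the gas phase, at ωB97M-V/def2-TZVP//B3LYP-D3(BJ)/def2-SVP. For this molecule the calculation finds an 83.3 kcal/mol barrier in electronic energy above the minimum at the reactant end of the path at ωB97M-V/def2-TZVP//B3LYP-D3(BJ)/def2-SVP in the gas phase. Between the two ends of the path lies a reaction energy of -9.2 kcal/mol in electronic energy between the minima at the two ends of the path at ωB97M-V/def2-TZVP//B3LYP-D3(BJ)/def2-SVP in the gas phase.

Now step back to the opening question. You have no computer, but you have relatives of this reaction. What makes them relatives, and how many are there?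

What makes these reactions one class: C4-C9 and C1-O8 form, and C1-C9 and C4-O8 break; one reactant molecule; the RGD1 data set, computed anew at B3LYP-D3(BJ)/def2-SVP. Nothing else is shared by rule. The numbers of the class are counted over the 57 reactions of this class from the RGD1 data set that we have computed anew, each with a path of our own that joins its two ends.

Where do their barriers lie? The anchor is a median barrier of the class of 86.7 kcal/mol in electronic energy above the minimum at the reactant end of the path. That number is a median, and it is not this reaction's barrier. How did it serve for our molecule? Here the class card's estimate of 86.7 kcal/mol for the barrier in electronic energy above the minimum at the reactant end of the path at ωB97M-V/def2-TZVP//B3LYP-D3(BJ)/def2-SVP in the gas phase, made without this reaction, came out 3.4 kcal/mol too high. How good is such an estimate across the set? The test of leaving members out yields a mean absolute error of 4.1 kcal/mol for the card's own estimate of the barrier in electronic energy (the median of the other members), each member left out in turn, and for 32% of the members the left-out estimate lies within two kcal/mol of the calculated barrier.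

Can the same card place the four atoms at the saddle point? Take the forming bonds to begin with. For the carbon-carbon bond, the class card's estimate of 2.16 Å for C4-C9 at the transition state, made without this reaction, came out 0.05 Å too long. For the carbon-oxygen bond, the class card's estimate of 2.38 Å for C1-O8 at the transition state, made without this reaction, came out 0.10 Å too short. The spread of that distance over the class runs from a 10th-percentile C1-O8 length of 1.96 Å at the transition states of the class to a 90th-percentile C1-O8 length of 2.48 Å. Now the breaking bonds. For the carbon-carbon bond that opens, the class card's estimate of 2.23 Å for C1-C9 at the transition state, made without this reaction, came out 0.02 Å too short, and for the carbon-oxygen bond that opens, the class card's estimate of 2.18 Å for C4-O8 at the transition state, made without this reaction, came out 0.08 Å too long.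

And what does this reaction's own optimised saddle point look like? It has C4-C9 at 2.11 Å and C1-O8 at 2.48 Å and C1-C9 at 2.25 Å and C4-O8 at 2.10 Å at the transition state. To speak of progress you need a yardstick: bond orders are Wiberg bond orders in the IAO basis, at B3LYP-D3(BJ)/def2-SVP. How do the two breaking bonds compare? By that yardstick, at the transition state, C1-C9 and C4-O8 are about equally far along. Which of the two new bonds has come further? In this structure, at the transition state, C1-O8 is less advanced than C4-C9. And where on the path does it stand? On this point, the saddle point is central.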